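Bonds to make and break in `[CH2:8]=[O+:7][O-:9].CC(=O)[C:3](C)=[CH2:6]>>CC(=O)[C@@:3]1(C)[CH2:8][O:7][O:9][CH2:6]1`: C8-C3 and O9-C6 are new, C8-O7 drops to a single bond, C3-C6 drops to a single bond, and no atom pair comes apart outright. The step drawn here, read from left to right, is a 1,3-dipolar cycloaddition of a carbonyl oxide to an alkene. The carbonyl oxide here is `[CH2:8]=[O+:7][O-:9]`, unsubstituted at carbon: C8 is a methylene carbon double-bonded to O7, which carries the formal plus charge, and terminal O9 carries the formal minus charge. The alkene is `CC(=O)[C:3](C)=[CH2:6]`: C6 is its methylene end, and C3 is its substituted end, bearing a methyl group and an acetyl group. As drawn, the carbon end of the dipole goes onto the substituted alkene carbon and the oxygen end goes onto the methylene end. The product `CC(=O)[C@@:3]1(C)[CH2:8][O:7][O:9][CH2:6]1` carries no formal charges and is a five-membered ring of three carbons and two adjacent oxygens. C3 is now a quaternary carbon, drawn with a stereo mark only because the labels tell its identical ring arms apart. C8 and C6 are the two ring methylene groups. The level is B3LYP-D3(BJ)/def2-SVP in the gas phase, for geometries and harmonic frequencies too; for both reaction energies the reactant side's energy is taken off the product side's: a difference between the separate, relaxed molecules of the two sides; the class is one in which two molecules become one; each species counts as an ideal gas at 1 atm, 298.15 K. This step has an electronic reaction energy of -62.8 kcal/mol; in free energy it stands at -44.9 kcal/mol: a correction of +17.9 kcal/mol. The entropy term alone comes to +14.0 kcal/mol: the product is one molecule where two moved and turned freely, and that motion is now vibration; zero-point energy and thermal enthalpy make up the other +3.9 kcal/mol of the correction. Taking every class together, over 22,021 computed steps in which two molecules become one, none larger than 28 non-hydrogen atoms, the corrections have their median at +18.1 kcal/mol; +16.1 kcal/mol to +19.7 kcal/mol holds four in five; a step of an unknown class can go by this: add 18.1 kcal/mol to its electronic reaction energy, give or take 2.0 kcal/mol. That margin comes from the classes counted, most of them cycloadditions, and does not hold for every class: many steps that join two molecules add only about 15 kcal/mol. For the 241 steps counted in this class alone the correction has a median of +17.9 kcal/mol and spans +17.2 kcal/mol to +18.6 kcal/mol in four cases of five; this step lies inside that range. To estimate the reaction energy in free energy of a further step of this class, add 17.9 kcal/mol to its electronic reaction energy and allow 0.7 kcal/mol, as far as that range reaches from the median; a margin here is on the correction alone, not on the reaction energy's own accuracy. Here the rule by the count of molecules yields -44.7 kcal/mol and the calculation -44.9 kcal/mol: a gap of 0.2 kcal/mol, inside that rule's margin of 2.0 kcal/mol. With the class's median, -62.8 kcal/mol plus 17.9 kcal/mol, the estimate for this step, -44.9 kcal/mol, meets the computed value to the tenth; of the two the class's rule lands nearer.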